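Both reactions start from the same five-membered ring and take it apart in the same way. Drawn for the ethoxy member, the step is `CCO[C:4]1=[C:7](C(F)(F)F)[N:5](C)[C:8](=[O:3])[C:1]1=O>>CCO[C:4](/[C:7](C(F)(F)F)=[N:5]/C)=[C:1]=O.[C-:8]#[O+:3]`; for the acetyl(methyl)amino member it is `CC(=O)N(C)[C:4]1=[C:7](C(F)(F)F)[N:5](C)[C:8](=[O:3])[C:1]1=O>>CC(=O)N(C)[C:4](/[C:7](C(F)(F)F)=[N:5]/C)=[C:1]=O.[C-:8]#[O+:3]`. Read the ring atom by atom: N5 carries a methyl group, C7 carries a trifluoromethyl group, C4 and C7 share the double bond, and C1 and C8 are neighbouring carbonyl carbons. Two bonds break, N5-C8 and C8-C1, and C8 leaves with O3 as carbon monoxide, `[C-]#[O+]`. In the open chain, N5-C7 rises to a double bond, C1-C4 rises to a double bond, and C4-C7 drops to a single bond; in the carbon monoxide, C8-O3 rises to a triple bond.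

One thing differs, the group on C4: an ethoxy group bound through oxygen in one reaction, an acetyl(methyl)amino group bound through nitrogen in the other. The group keeps its own bond to C4 throughout. C4 is neither end of a breaking bond, yet it stands next to C1, which loses C8-C1. What has to be known, then? Does a change at this position touch the barrier at all? And if it does, can anything at the transition state be seen to differ between the two members?

Energies need stated terms: unless the sentence names something else, read every energy as electronic energy at ωB97M-V/def2-TZVP on geometries from B3LYP-D3(BJ)/def2-SVP in the gas phase and every barrier as measured from the reactant at its lowest located minimum. On the height of the barrier, from the acetyl(methyl)amino member to the ethoxy member the barrier in electronic energy above the reactant at its lowest located minimum at ωB97M-V/def2-TZVP//B3LYP-D3(BJ)/def2-SVP in the gas phase goes up by 3.1 kcal/mol, from 47.1 kcal/mol to 50.2 kcal/mol.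

A barrier is one number, and the atoms are a separate matter. The measures for them need stated terms as well: bond orders are Wiberg bond orders in the IAO basis and charges are IAO charges, at B3LYP-D3(BJ)/def2-SVP. How far have N5-C8 and C8-C1 come at each transition state, and what charges do N5 and C1 carry there? The two members are about the same in the mean share of their change in bond order that the two breaking bonds have made, the charge on N5, the charge on C1 and the synchronicity, all at the transition state.

That answer leaves out C8, the atom that loses both of its ring bonds. The calculation places on it a charge of 0.18 e on C8 at the transition state of the ethoxy member and a charge of 0.20 e on C8 at the transition state of the acetyl(methyl)amino member.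

Where along the path do the two saddle points stand? The transition state is late in both members.

And where does each step end, once carbon monoxide has gone and the two sides are apart? The reaction energy in electronic energy between the separate, relaxed molecules of the two sides at ωB97M-V/def2-TZVP//B3LYP-D3(BJ)/def2-SVP in the gas phase for the acetyl(methyl)amino member, 30.1 kcal/mol, is lower than that for the ethoxy member, 35.2 kcal/mol.

One more check remains for a sceptic: how far does the gap between the barriers hang on the method behind the energies? The barrier in electronic energy above the reactant at its lowest located minimum at B3LYP-D3(BJ)/def2-SVP in the gas phase for the ethoxy member, 52.9 kcal/mol, is higher than that for the acetyl(methyl)amino member, 49.8 kcal/mol.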